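`N#Cc1cccc([C:10]2=[CH:1][CH:4]=[CH:5][CH2:2][S:6](=O)(=O)[CH2:9]2)c1`

Two methylene groups, C2 and C9, sit on the sulfur S6, and S6 also carries two oxygens, each drawn double-bonded; C9 has C10 as its other neighbour, and C10 carries a phenyl ring with a cyano group in the meta position. The reaction as drawn is `N#Cc1cccc([C:10]2=[CH:1][CH:4]=[CH:5][CH2:2][S:6](=O)(=O)[CH2:9]2)c1>>N#Cc1cccc([C:10](/[CH:1]=[CH:4]\[CH:5]=[CH2:2])=[CH2:9])c1.O=[S:6]=O`. As drawn, from left to right, this step is a cheletropic loss of sulfur dioxide from a 2,7-dihydrothiepine 1,1-dioxide to a hexa-1,3,5-triene whose middle double bond is cis along the chain.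

The reactant `N#Cc1cccc([C:10]2=[CH:1][CH:4]=[CH:5][CH2:2][S:6](=O)(=O)[CH2:9]2)c1` is one ring of six carbons and one sulfur, seven atoms in all. Its two carbon-carbon double bonds are drawn between C10 and C1 and between C4 and C5, with C1 joined to C4 by a single bond; C5 joins C2, and C1, C4 and C5 each carry one hydrogen. The product side holds two separate molecules: the open-chain triene `[CH2:2]=[CH:5]/[CH:4]=[CH:1]\[C:10](=[CH2:9])c1cccc(C#N)c1` and sulfur dioxide `O=[S:6]=O`. The six ring carbons now form one chain in the order C2, C5, C4, C1, C10, C9, with a methylene group at each end and three double bonds along it. C2-S6 breaks and C9-S6 breaks, and these are the two bonds that are gone; S6 departs with both its oxygens. No pair of atoms apart in the reactant is joined on the product side. C2-C5 rises to a double bond, C4-C1 rises to a double bond, and C10-C9 rises to a double bond. C5-C4 drops to a single bond, and C1-C10 drops to a single bond.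

The comparison is of electronic energies in the gas phase; only the level of the energy changes: the geometries are those of B3LYP-D3(BJ)/def2-SVP; a reaction energy is the difference between the separate, relaxed molecules of the two sides. For this step the calculation gives a reaction energy of 17.0 kcal/mol at B3LYP-D3(BJ)/def2-SVP and of 23.3 kcal/mol at ωB97M-V/def2-TZVP; that is a shift of +6.3 kcal/mol. In this class, with 137 steps counted, the median shift is +7.2 kcal/mol, with eight of ten between +5.3 kcal/mol and +8.6 kcal/mol; this step is among those counted and lies inside that span. As to a further step of the class, add 7.2 kcal/mol to its reaction energy at B3LYP-D3(BJ)/def2-SVP to estimate the one at ωB97M-V/def2-TZVP, allowing 1.9 kcal/mol, as far as that span reaches from the median; that margin is on the change of level alone. This step by the rule: 17.0 kcal/mol plus 7.2 kcal/mol comes to 24.2 kcal/mol, where ωB97M-V/def2-TZVP gives 23.3 kcal/mol, a gap of 0.9 kcal/mol, inside the margin.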